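In `CC[O:4][C:5]1(COC(=O)OC)[N:3]=[N:2]1>>CC[O:4][C:5]COC(=O)OC.[N:3]#[N:2]`, the bonds that have to go are C5-N3 and C5-N2. The step drawn here, read from left to right, is a loss of dinitrogen from a diazirine to a carbene. Nothing new has to be made between atoms that start apart: the product side has no bond that the reactant lacks. The starting material, `CC[O:4][C:5]1(COC(=O)OC)[N:3]=[N:2]1`, is a three-membered ring of C5, N3 and N2, with a double bond between the two nitrogens. C5 is the one carbon of that ring, and it has no hydrogen: outside the ring it carries the ethoxy group through O4, and a methylene carbon. That methylene carbon is bonded to an oxygen of a methyl carbonate, whose carbonyl carbon also bears a methoxy oxygen. With C5-N3 and C5-N2 broken, the ring is open and the one molecule has become two. One is `[N:3]#[N:2]`, dinitrogen, made of N3 and N2, drawn with a triple bond where the ring has a double bond. The other is `CC[O:4][C:5]COC(=O)OC`, the carbene, which holds all the remaining atoms, and its C5 is drawn with two bonds, one to O4 and one to the methylene carbon. Electronic energies in the gas phase are used throughout; the geometries come from B3LYP-D3(BJ)/def2-SVP and stay the same at both levels; a reaction energy is the difference between the separate, relaxed molecules of the two sides. From B3LYP/def2-SVP to B3LYP-D3(BJ)/def2-SVP this step's reaction energy goes from 1.6 kcal/mol to 3.6 kcal/mol: a shift of +2.0 kcal/mol. Among the 106 steps counted for this class, the median shift is +3.3 kcal/mol, with eight of ten between +2.5 kcal/mol and +4.5 kcal/mol; this step is among those counted and lies under that span. With a further step of this class in hand, the estimate of the reaction energy at B3LYP-D3(BJ)/def2-SVP is the value at B3LYP/def2-SVP plus 3.3 kcal/mol, allowing 1.2 kcal/mol (how far that span reaches from its median); the margin tells how well the one level can stand in for the other in this class, not how accurate either is. On this step: 1.6 kcal/mol plus 3.3 kcal/mol gives 4.9 kcal/mol; at B3LYP-D3(BJ)/def2-SVP the calculation gives 3.6 kcal/mol; the two values lie 1.3 kcal/mol apart, outside the margin; without the median shift the two values lie 2.0 kcal/mol apart.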